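Start at the reactant end of the path and take nothing on trust, the drawing included: `C[C:9](=[S:8])[O:3][c:2]1ccc(-c2c(F)c(F)c(F)c(F)c2F)cc1>>C[C:9]([S:8][c:2]1ccc(-c2c(F)c(F)c(F)c(F)c2F)cc1)=[O:3]`. On the left side C9 carries a methyl group, a double bond to S8 and a single bond to O3. O3 in turn is joined to C2, a carbon of a benzene ring. At the position para to C2 that ring carries a pentafluorophenyl group. On the right side C2 is joined to S8, S8 to C9, and C9 holds O3 by a double bond. The methyl group stays on C9. Both sides hold the same atoms, joined in a different way.

As drawn, from left to right, this step is a 1,3 shift of an aryl group from oxygen to sulfur in O-aryl thiono compounds.

Check the drawing atom by atom. Count the neighbours of S8: on the left it has C9 alone, on the right C9 and C2. Count the neighbours of O3: on the left C9 and C2, on the right C9 alone. C2-S8 forms. C2-O3 breaks. C9-S8 drops to a single bond. O3-C9 rises to a double bond. C9 stays bonded to both O3 and S8 on either side of the arrow.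

Heights and distances have to come from the calculation, and a sceptic asks for its terms. Here energies are given in electronic energy at B3LYP-D3(BJ)/def2-SVP in the gas phase and a barrier is counted from the minimum at the reactant end of the path, unless something else is named. In the same way, the bond orders are of Wiberg's kind, in the IAO basis.

The atoms to look at are C2, S8 and O3. How far does C2 stand from S8 and from O3 on the climb? The point at 27% of the stretch of the path in which the bonds change has an electronic energy at B3LYP-D3(BJ)/def2-SVP in the gas phase of 31.9 kcal/mol above the minimum at the reactant end of the path, with 2.40 Å for C2-S8 (bond order 0.24), 1.63 Å for C2-O3 (0.75).

The bonds at C2 remain the ones to watch. Where does the transition state lie? The transition state lies at 49% of the stretch of the path in which the bonds change. How high is that transition state? The calculation gives a barrier that comes to 40.8 kcal/mol above the minimum at the reactant end of the path, in electronic energy at B3LYP-D3(BJ)/def2-SVP in the gas phase. Checked at a second level, the step shows a barrier that comes to 42.7 kcal/mol above the minimum at the reactant end of the path, in electronic energy at ωB97M-V/def2-TZVP//B3LYP-D3(BJ)/def2-SVP in the gas phase.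

How far have C2-S8 and C2-O3 moved at that transition state? At the transition state the two forming and breaking bonds stand, on average, at 53% of their change in bond order; under 40% counts as early and over 60% as late, so it is central; the per cent of the stretch measures something else, the place on the way. Along the path the bonds change in one stage.

On the other side of the transition state, what remains of C2-O3, and what has become of C2-S8? The point at 76% of the stretch of the path in which the bonds change has an electronic energy at B3LYP-D3(BJ)/def2-SVP in the gas phase of 28.6 kcal/mol above the minimum at the reactant end of the path, with 2.10 Å for C2-S8 (bond order 0.87), 2.10 Å for C2-O3 (0.12). The path goes on beyond the point at 76% of that stretch: the energy there is still 39.6 kcal/mol above the minimum at the product end of the path. The step as a whole comes with a reaction energy that comes to -11.0 kcal/mol between the minima at the two ends of the path, in electronic energy at B3LYP-D3(BJ)/def2-SVP in the gas phase.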